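Look at the step as drawn on the board: `Brc1ccc([C@@H:4]2[CH:8]=[CH:7][S:1]2)cc1>>Brc1ccc(/[CH:4]=[CH:8]/[CH:7]=[S:1])cc1`. What sits on the reacting atoms? C4 carries a bromophenyl group and one hydrogen, and it is bonded to S1 and C8. C7 and C8 each carry one hydrogen and share a double bond. The four atoms S1, C4, C8 and C7 make up a ring. On the right of the arrow that ring is gone, and you can follow an open chain from the bromophenyl group through C4, C8 and C7 to S1.

Which bonds change? S1-C4 breaks. C8-C4 rises to a double bond, S1-C7 rises to a double bond, and C7-C8 drops to a single bond. The step drawn here, read from left to right, is a four-electron ring opening of a 2H-thiete.

The saddle point and the minima on both sides were optimised at B3LYP-D3(BJ)/def2-SVP. The other two levels, B3LYP/6-31G(d) and B3LYP-D3(BJ)/def2-TZVP, are single points on those structures. So you have two questions in front of you. How high is the barrier of this one saddle point? And how far does that number differ from level to level?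

The level is B3LYP-D3(BJ)/def2-SVP in the gas phase and the energies are given in electronic energy, unless something else is named; a barrier is counted from the reactant at its lowest located minimum. Start with the level of the structures themselves: the ring compound faces a barrier in electronic energy above the reactant at its lowest located minimum at B3LYP-D3(BJ)/def2-SVP in the gas phase that comes to 14.5 kcal/mol. What comes out for the same saddle point once you change the level? The calculation has a barrier in electronic energy above the reactant at its lowest located minimum at B3LYP/6-31G(d)//B3LYP-D3(BJ)/def2-SVP in the gas phase that comes to 13.1 kcal/mol. And at the last of the three, you meet a barrier in electronic energy above the reactant at its lowest located minimum at B3LYP-D3(BJ)/def2-TZVP//B3LYP-D3(BJ)/def2-SVP in the gas phase that comes to 14.2 kcal/mol.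

Now turn to the two ends of the step, the ring on the left and the open chain on the right. Going across them, you find a reaction energy of -14.5 kcal/mol in electronic energy between the separate, relaxed molecules of the two sides at B3LYP-D3(BJ)/def2-SVP in the gas phase. The same two ends show a reaction energy of -17.2 kcal/mol in electronic energy between the separate, relaxed molecules of the two sides at B3LYP/6-31G(d)//B3LYP-D3(BJ)/def2-SVP in the gas phase. For the last of the series, the step comes with a reaction energy of -14.3 kcal/mol in electronic energy between the separate, relaxed molecules of the two sides at B3LYP-D3(BJ)/def2-TZVP//B3LYP-D3(BJ)/def2-SVP in the gas phase.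

Back to the barrier, and to your second question. How far does each single point lie from the level of the structures? Take them in the same order as before. Going from B3LYP-D3(BJ)/def2-SVP to B3LYP/6-31G(d)//B3LYP-D3(BJ)/def2-SVP, in electronic energy in the gas phase, lowers the barrier, counted from the reactant at its lowest located minimum, by 1.4 kcal/mol. And the remaining one? Going from B3LYP-D3(BJ)/def2-SVP to B3LYP-D3(BJ)/def2-TZVP//B3LYP-D3(BJ)/def2-SVP, in electronic energy in the gas phase, moves the barrier, counted from the reactant at its lowest located minimum, by 0.3 kcal/mol, which counts as about the same. Outside that comparison, ωB97M-V/def2-TZVP, which benchmarks usually find more accurate, gives this step a barrier of 22.3 kcal/mol and a reaction energy of -6.7 kcal/mol on the same geometries.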